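Read the reactant `[H]/N=C(/C)[N+:4](C)([O-:2])[CH3:1]` as drawn. N4 carries a formal positive charge and four substituents: the oxide oxygen O2 with its formal negative charge, the methyl carbon C1, a second methyl group, and the carbon of a carbon-nitrogen double bond that itself bears a methyl group and an N-H end. In the product `[H]/N=C(/C)[N:4](C)[O:2][CH3:1]` the formal charges are gone, N4 has three substituents, and C1 sits on O2. Two bonds change between the drawings: C1-N4 breaks and C1-O2 forms. The nitrogen-oxygen bond is drawn single on both sides. C1, N4 and O2 therefore make up a ring of three atoms at the saddle point, with the methyl carbon bonded in part to both neighbours.

What would one expect from the drawings alone? The forecaster reasoned that a plain methyl group has no lone pair and no pi system to support a bridging carbon, so it expected the three-membered arrangement to be costly. The forecaster thought that the imine carbon on N4 should help somewhat, since the nitrogen would regain lone-pair character that the neighbouring double bond could take up. It reasoned that the other two methyl groups would be spectators. On geometry, the forecaster pictured a nearly symmetric bridge, with the breaking bond stretched and the forming bond expected to be slightly longer than it. The forecaster inferred that in such a bridge the carbon-nitrogen bond would have given up more bond order than the carbon-oxygen bond would have picked up, so it expected the breaking to be ahead.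

Now the picture at the saddle point. The calculation gives C1-N4 at 1.83 Å and C1-O2 at 1.91 Å at the transition state. On the breaking bond: the forecast of 1.98 Å for C1-N4 came out 0.15 Å too long, which counts as a hit. On the forming bond: the forecast of 2.05 Å for C1-O2 came out 0.14 Å too long, which counts as a hit.

Distances alone do not say how much bonding is left, and the bond orders are the next thing to ask for. A word on definitions: charges are IAO charges and bond orders are Wiberg bond orders in the IAO basis, at B3LYP-D3(BJ)/def2-SVP on the data set's geometries. The methyl carbon is tied to both neighbours, with a bond order of 0.48 for C1-N4 at the transition state and a bond order of 0.41 for C1-O2. On how much of its change each has made: C1-N4 has made 49% of its change in bond order, and C1-O2 has made 38% of its change in bond order. On the two changing bonds: the blind forecast that C1-N4 would be further along than C1-O2 at the transition state has the numbers leaning in its favour: they put C1-N4 ahead, though not by enough on every measure for a firm call. For the pair the calculation finds that the two forming and breaking bonds have made 43% of their change in bond order on average at the transition state, and this is a central transition state.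

Where does the charge sit in this three-atom ring? The calculation gives a charge of -0.56 e on O2 at the transition state, a charge of 0.04 e on N4 and a charge of -0.15 e on C1.

That leaves the energies, and the convention comes with them: barriers are counted from the reactant as the data set optimised it on its own; unless something else is named they are given in electronic energy, in the gas phase, at B3LYP-D3/TZVP. The RGD1 data set gives the energies, at B3LYP-D3/TZVP; ours, on the set's geometries, are the bond orders and charges, at B3LYP-D3(BJ)/def2-SVP; the set assigned the saddle point to this reaction with a trained classifier, and it reports no path followed from it at a DFT level. The data set lists this step in the opposite direction: the side told here as the reactant is the one that it lists as the product, and the barrier told here is counted from the data set's own energies of the saddle point and of that side.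

How high is the climb for moving a methyl group from nitrogen to the oxygen next door? The calculation gives a 56.6 kcal/mol barrier in electronic energy at B3LYP-D3/TZVP in the gas phase (above the reactant as the data set optimised it on its own). On the barrier: the blind forecast of 45.0 kcal/mol for the barrier in electronic energy at B3LYP-D3/TZVP in the gas phase (above the reactant as the data set optimised it on its own) came out 11.6 kcal/mol too low.

How do the two sides compare? For the charge-separated reactant against the neutral product the calculation gives a reaction energy in electronic energy at B3LYP-D3/TZVP in the gas phase (between the molecules of the two sides, each as the data set optimised it on its own) that comes to -18.1 kcal/mol. For the way back, with the methyl group returning from O2 to N4, the calculation gives a reverse barrier of 74.6 kcal/mol in electronic energy at B3LYP-D3/TZVP in the gas phase (above the product as the data set optimised it on its own).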